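I take the left side: `COC(OC)[N+:3]([B-:7](F)(F)[CH2:6][CH:1]=[CH2:4])=[CH2:2]`. N3 carries a dimethoxymethyl group, a double bond to the methylene carbon C2, and a bond to B7. B7 carries two fluorines and an allyl chain. The chain runs from C6 through C1 to C4, and C4-C1 is its double bond. N3 bears a formal plus charge and B7 a formal minus charge.

Now the right side: `COC(OC)[N:3]([B:7](F)F)[CH2:2][CH2:4][CH:1]=[CH2:6]`. It has no formal charges. B7 keeps its two fluorines and stays on N3. C2 now carries the chain through C4, and C6 is the methylene end of the chain.

So I can name the changes. C4-C2 forms and C6-B7 breaks. C4-C1 drops to a single bond, C1-C6 rises to a double bond, and N3-C2 drops to a single bond.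

The step drawn here, read from left to right, is a transfer of the allyl group from boron to the imine carbon within the adduct of an allylborane with an imine, over a ring of six, giving an aminoborane.

At the saddle point the reacting atoms form a ring, a chair. The saddle point and the minima on both sides were optimised at B3LYP-D3(BJ)/def2-SVP. Each other level here is a single point on those structures.

How high is the barrier? And how far does the number differ from level to level? I commit to one reference.

Here the level is B3LYP-D3(BJ)/def2-SVP in the gas phase, energies are told in electronic energy and a barrier is measured from the reactant at its lowest located minimum, save where something else is named.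

The step has a barrier that comes to 2.4 kcal/mol in electronic energy above the reactant at its lowest located minimum at B3LYP-D3(BJ)/def2-SVP in the gas phase. It comes with a reaction energy of -27.6 kcal/mol in electronic energy between the reactant and the product, each at its lowest located minimum at B3LYP-D3(BJ)/def2-SVP in the gas phase.

I go through the other levels by name. The next single point yields a barrier that comes to 3.6 kcal/mol in electronic energy above the reactant at its lowest located minimum at B3LYP/def2-SVP//B3LYP-D3(BJ)/def2-SVP in the gas phase. Beside it stands a reaction energy of -28.2 kcal/mol in electronic energy between the reactant and the product, each at its lowest located minimum at B3LYP/def2-SVP//B3LYP-D3(BJ)/def2-SVP in the gas phase. With B3LYP-D3(BJ)/def2-SVP as the reference, B3LYP/def2-SVP//B3LYP-D3(BJ)/def2-SVP gives a barrier, counted from the reactant at its lowest located minimum, that is 1.2 kcal/mol higher, in electronic energy in the gas phase.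

I move on. Here I find a barrier that comes to 0.9 kcal/mol in electronic energy above the reactant at its lowest located minimum at PBE0-D3(BJ)/def2-SVP//B3LYP-D3(BJ)/def2-SVP in the gas phase. The two ends of the step are separated by a reaction energy of -29.3 kcal/mol in electronic energy between the reactant and the product, each at its lowest located minimum at PBE0-D3(BJ)/def2-SVP//B3LYP-D3(BJ)/def2-SVP in the gas phase. With B3LYP-D3(BJ)/def2-SVP as the reference, PBE0-D3(BJ)/def2-SVP//B3LYP-D3(BJ)/def2-SVP gives a barrier, counted from the reactant at its lowest located minimum, that is 1.5 kcal/mol lower, in electronic energy in the gas phase.

Now another name. I note a barrier that comes to 4.2 kcal/mol in electronic energy above the reactant at its lowest located minimum at ωB97X-D/def2-SVP//B3LYP-D3(BJ)/def2-SVP in the gas phase. I note a reaction energy of -30.3 kcal/mol in electronic energy between the reactant and the product, each at its lowest located minimum at ωB97X-D/def2-SVP//B3LYP-D3(BJ)/def2-SVP in the gas phase as well. With B3LYP-D3(BJ)/def2-SVP as the reference, ωB97X-D/def2-SVP//B3LYP-D3(BJ)/def2-SVP gives a barrier, counted from the reactant at its lowest located minimum, that is 1.8 kcal/mol higher, in electronic energy in the gas phase.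

I keep that name and change the basis set. The saddle point now has a barrier that comes to 5.4 kcal/mol in electronic energy above the reactant at its lowest located minimum at ωB97X-D/def2-TZVP//B3LYP-D3(BJ)/def2-SVP in the gas phase. The step as a whole has a reaction energy of -29.6 kcal/mol in electronic energy between the reactant and the product, each at its lowest located minimum at ωB97X-D/def2-TZVP//B3LYP-D3(BJ)/def2-SVP in the gas phase. With B3LYP-D3(BJ)/def2-SVP as the reference, ωB97X-D/def2-TZVP//B3LYP-D3(BJ)/def2-SVP gives a barrier, counted from the reactant at its lowest located minimum, that is 3.0 kcal/mol higher, in electronic energy in the gas phase.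

One level remains. It assigns the step a barrier that comes to 5.3 kcal/mol in electronic energy above the reactant at its lowest located minimum at M06-2X/def2-TZVP//B3LYP-D3(BJ)/def2-SVP in the gas phase. It also assigns a reaction energy of -28.4 kcal/mol in electronic energy between the reactant and the product, each at its lowest located minimum at M06-2X/def2-TZVP//B3LYP-D3(BJ)/def2-SVP in the gas phase. With B3LYP-D3(BJ)/def2-SVP as the reference, M06-2X/def2-TZVP//B3LYP-D3(BJ)/def2-SVP gives a barrier, counted from the reactant at its lowest located minimum, that is 2.9 kcal/mol higher, in electronic energy in the gas phase.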